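If I keep the same geometries and only swap the level of theory, what happens to the barrier of this step?

Let's go slowly and begin with the groups. In `O=[C:3]=[CH:4]C(F)(F)F`, C4 bears the trifluoromethyl group and one hydrogen, and its neighbour C3 carries an oxygen. In `C[C:9](F)=[C:5]=O`, C9 bears a fluorine and a methyl group, and its neighbour C5 carries an oxygen. Now look at the right-hand side, `C[C@@:9]1(F)[C:3](=O)[C@H:4](C(F)(F)F)[C:5]1=O`. C4-C5 is a new bond and C3-C9 is a new bond. C4-C3 drops to a single bond, and C9-C5 drops to a single bond. Each new bond joins a carbon that carries an oxygen to a carbon that carries substituents. The drawn product has a four-membered ring of carbons. C3 and C5 stand opposite each other in that ring, each still with its oxygen, and C4 and C9 stand opposite each other, each with the groups it brought along. As drawn, from left to right, this step is a [2+2] cycloaddition of two ketenes to a cyclobutane-1,3-dione.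

The saddle point and the minima on both sides of it were optimised at B3LYP-D3(BJ)/def2-SVP, and every other level here is a single point on those geometries. That gives us some plain questions to ask. What does each other level do to the barrier? How high is the barrier at each level? And what does the step as a whole come to? For all of these, what follows is electronic energy at B3LYP-D3(BJ)/def2-SVP in the gas phase wherever nothing else is named, with each barrier counted from the separated molecules.

Take the shifts before the barriers themselves, one level at a time. Set against B3LYP-D3(BJ)/def2-SVP, PBE0-D3(BJ)/def2-TZVP//B3LYP-D3(BJ)/def2-SVP raises the barrier, counted from the separated molecules, by 1.4 kcal/mol, both in electronic energy in the gas phase. The remaining level carries the same basis set as the geometry's own level, with another functional. Set against B3LYP-D3(BJ)/def2-SVP, ωB97X-D/def2-SVP//B3LYP-D3(BJ)/def2-SVP raises the barrier, counted from the separated molecules, by 3.0 kcal/mol, both in electronic energy in the gas phase.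

Now for the heights of the saddle point, level by level. In the calculation, the barrier in electronic energy above the separated molecules in the gas phase, always with the saddle point and the minima on both sides as optimised at B3LYP-D3(BJ)/def2-SVP, comes to 9.0 kcal/mol at B3LYP-D3(BJ)/def2-SVP, 10.5 kcal/mol at PBE0-D3(BJ)/def2-TZVP and 12.1 kcal/mol at ωB97X-D/def2-SVP.

That leaves the two ends of the step, the separate molecules on the left and the product on the right. The step as a whole has a -34.1 kcal/mol reaction energy in electronic energy between the separate, relaxed molecules of the two sides at B3LYP-D3(BJ)/def2-SVP in the gas phase. The next single point gives a -35.4 kcal/mol reaction energy in electronic energy between the separate, relaxed molecules of the two sides at PBE0-D3(BJ)/def2-TZVP//B3LYP-D3(BJ)/def2-SVP in the gas phase. The third level gives a -40.0 kcal/mol reaction energy in electronic energy between the separate, relaxed molecules of the two sides at ωB97X-D/def2-SVP//B3LYP-D3(BJ)/def2-SVP in the gas phase.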